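The reaction `C[O-:8].C[CH:2](C)[Br:3]>>C[O:8][CH:2](C)C.[Br-:3]` can be read from its drawing. O8 is an anionic oxygen that carries a single methyl group. C2 carries two methyl groups, one hydrogen and the bromine Br3. Two bonds change: O8-C2 forms, and C2-Br3 breaks, releasing bromide `[Br-:3]` beside the ether `C[O:8][CH:2](C)C`. For the discussion below, partner A is `C[O-:8]`, which bears O8, and partner B is `C[CH:2](C)[Br:3]`, which bears C2 and Br3.

A forecaster who saw only the structures worked toward four guesses. The forecaster reasoned that the two methyl groups on the reacting carbon would hamper the approach of the oxygen and push the barrier up. It reasoned that a leaving group able to spread its charge would keep that barrier within reach, and that an alkoxide only weakly stabilised by the medium should stay reactive. For the geometry, the forecaster argued that the bond to bromine would stretch readily. The forecaster thought that a strong nucleophile would need no close approach while the leaving group departs, so the new bond should still be long. The breaking bond was expected to have moved further toward its product value than the forming bond.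

What does the optimised saddle point look like? It has lengths of 2.47 Å for O8-C2 and 2.41 Å for C2-Br3 at the transition state. These values may be set against the ends of the path, where the calculation finds C2-Br3 at 2.04 Å at the reactant end of the path and O8-C2 at 1.43 Å at the product end of the path. On the forming bond, the blind forecast of 2.05 Å for O8-C2 at the transition state came out 0.42 Å too short. The forecast of 2.45 Å for C2-Br3 came out 0.04 Å too long, which counts as a hit.

How far has each bond come? A convention is needed here: the bond orders are of Wiberg's kind, in the IAO basis and the charges are IAO charges, at B3LYP-D3(BJ)/ma-def2-SVP (with p functions on hydrogen). In these terms O8-C2 has covered 17% of the way to its product bond order at the transition state, whereas C2-Br3 has covered 41% of the way to its product bond order. As to the relative progress of the two bonds, the blind forecast that C2-Br3 would be further along than O8-C2 at the transition state holds: at the transition state, O8-C2 is less advanced than C2-Br3. Regarding its place between the two sides, the saddle point is early. Where does the negative charge reside during the step? The oxygen goes from a charge of -0.97 e on O8 at the reactant end of the path to a charge of -0.87 e on O8 at the transition state. The bromine goes from a charge of -0.22 e on Br3 at the reactant end of the path to a charge of -0.57 e on Br3 at the transition state.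

The energies remain, and their convention comes before them: what follows is electronic energy with zero-point energy at ωB97M-V/def2-TZVP on geometries from B3LYP-D3(BJ)/ma-def2-SVP (with p functions on hydrogen) in a conductor-like polarizable continuum model of acetonitrile wherever nothing else is named, with each barrier counted from the separated molecules; the geometries were optimised in that medium too. What does it cost to bring each partner into its shape at the saddle point? Here the 0.0 kcal/mol of electronic energy to distort partner A, the 9.8 kcal/mol of electronic energy to distort partner B and the electronic interaction energy of -4.6 kcal/mol between them add up to the barrier of 5.2 kcal/mol in electronic energy above the separated molecules at B3LYP-D3(BJ)/ma-def2-SVP (with p functions on hydrogen) in a conductor-like polarizable continuum model of acetonitrile. The climb itself comes out as a 5.6 kcal/mol barrier in electronic energy with zero-point energy above the separated molecules at ωB97M-V/def2-TZVP//B3LYP-D3(BJ)/ma-def2-SVP (with p functions on hydrogen) in a conductor-like polarizable continuum model of acetonitrile. The step ends with a -53.0 kcal/mol reaction energy in electronic energy with zero-point energy between the separate, relaxed molecules of the two sides at ωB97M-V/def2-TZVP//B3LYP-D3(BJ)/ma-def2-SVP (with p functions on hydrogen) in a conductor-like polarizable continuum model of acetonitrile. For the height of the climb, the blind forecast of 21.0 kcal/mol for the barrier in electronic energy with zero-point energy above the separated molecules at ωB97M-V/def2-TZVP//B3LYP-D3(BJ)/ma-def2-SVP (with p functions on hydrogen) in a conductor-like polarizable continuum model of acetonitrile came out 15.4 kcal/mol too high.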